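The bonds to be made and broken are read from `Fc1ccccc1[C@@H:8]([F:4])[CH2:6][SiH3:1]>>Fc1ccccc1[CH:8]=[CH2:6].[F:4][SiH3:1]`. As drawn, from left to right, this step is a four-centre beta-elimination of a 2-substituted ethylsilane. On the product side the new bond is Si1-F4, between the silicon and the fluorine that sat on carbon in the reactant. Gone are Si1-C6, which tied the silyl group to the methylene carbon, and C8-F4, which tied that fluorine to the benzylic carbon. F4 passes from C8 to Si1. C6-C8, drawn single in the reactant, rises to a double bond in the alkene. The reactant `Fc1ccccc1[C@@H:8]([F:4])[CH2:6][SiH3:1]` is a single molecule: C8 bears F4, one hydrogen and an aryl ring, and C6 bears Si1 and two hydrogens. With these four different groups, C8 is a stereocentre as drawn. The aryl ring is a benzene ring with a second, unlabelled fluorine on the ring carbon next to the one that carries C8. Silicon carries three hydrogens beside C6. Two molecules stand on the product side. The first, `[CH2:6]=[CH:8]c1ccccc1F`, is ortho-fluorostyrene, whose vinyl group is made of C8 and C6, with C6 as the methylene end. The second, `[F:4][SiH3:1]`, is fluorosilane, a silicon bearing F4 and three hydrogens. Both levels are run on one set of geometries, from B3LYP-D3(BJ)/def2-SVP; a reaction energy is the difference between the separate, relaxed molecules of the two sides; electronic energies in the gas phase are used throughout. This step's reaction energy reads -15.7 kcal/mol at M06-2X/def2-TZVP and -13.6 kcal/mol at ωB97M-V/def2-TZVP; that is a shift of +2.1 kcal/mol. Within the class, over 158 counted steps, the shift has its median at +1.1 kcal/mol; +0.2 kcal/mol to +2.1 kcal/mol holds eight of ten; this step, one of those counted, lies at the upper end of that span. For a further step of this class, the estimate of the reaction energy at ωB97M-V/def2-TZVP is the value at M06-2X/def2-TZVP plus 1.1 kcal/mol, usually to within 1.0 kcal/mol, as far as that span reaches from the median; the margin is on the shift between the two levels alone, not on how accurate either level is. Applied to this step, the rule turns -15.7 kcal/mol into -14.6 kcal/mol (plus 1.1 kcal/mol), where ωB97M-V/def2-TZVP gives -13.6 kcal/mol, 1.0 kcal/mol away, inside the margin.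

How often such an estimate holds was counted on some computed cases of the class; for further cases it may hold less often.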